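The question is which bonds change when this formate ester gives up formic acid, and how high the barrier of the step is. Read off the reaction as drawn, `Fc1c(F)c(F)c([C@@H:4]([CH3:1])[O:2][CH:3]=[O:8])c(F)c1F>>Fc1c(F)c(F)c([CH:4]=[CH2:1])c(F)c1F.[O:2]=[CH:3][OH:8]`, the carbon C4 carries four groups: a pentafluorophenyl ring, one hydrogen, the methyl carbon C1 and the ester oxygen O2. The step drawn here, read from left to right, is an ester pyrolysis (syn elimination of an acid from a carboxylic or carbonic ester).

All five positions of the ring open to substitution bear a fluorine atom, and the two ring carbons next to the point of attachment are among them. C1 has three hydrogens and no other substituent, and H1 is the one of these that takes part. O2 links C4 to the formyl carbon C3, which bears one hydrogen and is doubly bonded to O8. C4 is a stereocentre in the ester. Along the chain H1, C1, C4, O2, C3, O8, each atom is bonded to the next, and the two ends of this chain are H1 and O8.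

Two bonds break: H1-C1 and C4-O2. One bond forms: H1-O8, which joins the two ends of the chain. C1-C4 rises to a double bond, O2-C3 rises to a double bond, and C3-O8 drops to a single bond. At the saddle point, the reacting atoms H1, C1, C4, O2, C3 and O8 form a ring of six atoms. The products are pentafluorostyrene, in which C4 keeps its hydrogen and its ring and C1 is a methylene end, and formic acid, with O2 as its carbonyl oxygen and O8 as its hydroxyl oxygen.

Geometries from B3LYP-D3(BJ)/def2-SVP; on them electronic energies in the gas phase, barriers from the reactant at its lowest located minimum. This step's barrier is 44.8 kcal/mol at B3LYP-D3(BJ)/def2-SVP and 43.7 kcal/mol at B3LYP-D3(BJ)/def2-TZVP: it moves by -1.1 kcal/mol. The class's own record, 151 steps computed alike: a median move of -1.1 kcal/mol, eight of ten from -1.7 kcal/mol to 0.0 kcal/mol: this step lies inside that span. The barrier at B3LYP-D3(BJ)/def2-SVP with the class's median added came within 1.1 kcal/mol of the barrier at B3LYP-D3(BJ)/def2-TZVP in eight of ten or more of these steps: allow for as much on a next step of the class. On this step itself 44.8 kcal/mol with the median added gives 43.7 kcal/mol, 0.0 kcal/mol from the 43.7 kcal/mol at B3LYP-D3(BJ)/def2-TZVP: within that allowance; taken as it is, the barrier at B3LYP-D3(BJ)/def2-SVP misses that at B3LYP-D3(BJ)/def2-TZVP by 1.1 kcal/mol; this step is itself among the 151 steps counted. With the geometries unchanged, a better level, ωB97M-V/def2-TZVP, gives this step a barrier of 51.3 kcal/mol.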